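Look at the reactant `C[C@@:2]1(N2CCCC2)[CH:4]=[CH:6][CH2:8]1` and one carbon catches the eye: C2 carries a methyl group and the nitrogen of a pyrrolidine ring, and it is also a member of the cyclobutene ring. As drawn, C2 is a stereocentre, with four different groups on it. Its two ring neighbours differ. On one side sits C4, a ring carbon with one hydrogen, double-bonded to C6, which also has one hydrogen. On the other side sits C8, a plain methylene joined to C2 by a single bond and to C6 by another.

The scheme shows no second reagent and no leaving group: one molecule goes in, one comes out, with the same atoms. The reaction as drawn is `C[C@@:2]1(N2CCCC2)[CH:4]=[CH:6][CH2:8]1>>C/[C:2](N1CCCC1)=[CH:4]\[CH:6]=[CH2:8]`.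

Reading across the arrow, the four-membered ring is gone. C2-C8 breaks, which leaves an open chain running C2, C4, C6, C8. C2-C4 rises to a double bond, C6-C8 rises to a double bond, and C4-C6 drops to a single bond. One bond breaks, and the drawn count of double bonds goes from one to two. The product is a diene with the pyrrolidine nitrogen and the methyl group both on its end carbon, C2, and a methylene at the other end, C8. C2 is a stereocentre in the reactant and a doubly bonded carbon in the product. In the drawn diene, the methyl group and C6 stand on the same side of the C2-C4 double bond, with the nitrogen on the other side. The pyrrolidine ring and the methyl group are drawn the same on both sides of the arrow, and each of C4, C6 and C8 keeps its hydrogens.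

How high is the barrier to this opening?

Energies are electronic, at B3LYP-D3(BJ)/def2-SVP; the barrier is counted from the minimum at the reactant end of the path; each number in a solvent rests on single points at the gas-phase geometries and is set against the gas phase; 0.5 kcal/mol or less counts as about the same.

For this ring opening the calculation gives a barrier of 20.0 kcal/mol in the gas phase.

In acetonitrile the conductor-like model lowers the barrier by 1.0 kcal/mol and SMD lowers it by 1.1 kcal/mol.

In toluene the conductor-like model lowers the barrier by 0.5 kcal/mol and SMD lowers it by 0.4 kcal/mol: both count as about the same as in the gas phase.

In the conductor-like model the barrier comes out about the same in acetonitrile and in toluene: 0.5 kcal/mol apart.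

By charge is meant the IAO charge.

The labelled atoms are C2, C4, C6 and C8, the carbons of the cyclobutene ring as drawn in the reactant: C2-C8 breaks, C2-C4 and C6-C8 rise to double bonds, and C4-C6 drops to a single bond.

Signs aside, the labelled atoms bear 0.18 e more charge at the transition state than at the reactant end of the path.

Of every 100 steps computed alike whose labelled atoms bear over 0.10 e more charge, signs aside, at the transition state, acetonitrile in the conductor-like model lowers the barrier in 64, leaves it about the same in 21 and raises it in 15: this step is one of the 64 with the lower barrier; in SMD acetonitrile lowers this step's barrier.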